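Question: for the shift of the hydroxyl group in `CC(CO)=C(N)N` to give `C=C(C)C(N)(N)O`, how high is the barrier at each of the three levels applied to it, and how do the other two stand against the level of the geometry?

Answer. The bonds to be made and broken come from the labelled reaction `C[C:5](=[C:3](N)N)[CH2:1][OH:9]>>C[C:5]([C:3](N)(N)[OH:9])=[CH2:1]`. C3-O9 forms and C1-O9 breaks. C3-C5, drawn double in the reactant, drops to a single bond, and C1-C5, drawn single, rises to a double bond. In the reactant O9 stands on the methylene carbon C1, which is joined to C5; C5 also bears a methyl group and is doubly bonded to C3, the carbon with the two amino groups. In the product O9 stands on C3 beside those two amino groups, and C1 has become a terminal methylene end. The oxygen keeps its hydrogen throughout. At the saddle point the reacting atoms C1, C5, C3 and O9 form a ring of four atoms.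

The saddle point and the minima on both sides were optimised at B3LYP-D3(BJ)/def2-SVP in the gas phase; the other two levels are single points on those geometries. Two things are open. What does each level give for the barrier and for the reaction energy? How does each of the other two levels differ from the geometry's own?

For the convention of the energies, barriers are counted from the minimum at the reactant end of the path; unless something else is named they are given in electronic energy, in the gas phase, at B3LYP-D3(BJ)/def2-SVP.

Barriers. For the hydroxyl shift, on the geometries optimised at B3LYP-D3(BJ)/def2-SVP, the saddle point's and those of the minima on both sides, the barrier in electronic energy above the minimum at the reactant end of the path in the gas phase comes to 54.8 kcal/mol at B3LYP-D3(BJ)/def2-SVP, 55.2 kcal/mol at M06-2X/def2-TZVP and 51.3 kcal/mol at ωB97M-V/def2-TZVP.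

Reaction energies. Between `CC(CO)=C(N)N` and `C=C(C)C(N)(N)O` the geometry's own level yields a reaction energy of 0.9 kcal/mol in electronic energy between the minima at the two ends of the path at B3LYP-D3(BJ)/def2-SVP in the gas phase. Next in the order of levels stands a reaction energy of -1.1 kcal/mol in electronic energy between the minima at the two ends of the path at M06-2X/def2-TZVP//B3LYP-D3(BJ)/def2-SVP in the gas phase. The third level comes out with a reaction energy of -2.1 kcal/mol in electronic energy between the minima at the two ends of the path at ωB97M-V/def2-TZVP//B3LYP-D3(BJ)/def2-SVP in the gas phase.

Shifts, in the same order of levels. Set against B3LYP-D3(BJ)/def2-SVP, M06-2X/def2-TZVP//B3LYP-D3(BJ)/def2-SVP moves the barrier, counted from the minimum at the reactant end of the path, by 0.4 kcal/mol, which counts as about the same, both in electronic energy in the gas phase. Set against B3LYP-D3(BJ)/def2-SVP, ωB97M-V/def2-TZVP//B3LYP-D3(BJ)/def2-SVP lowers the barrier, counted from the minimum at the reactant end of the path, by 3.5 kcal/mol, both in electronic energy in the gas phase.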